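`CC(=O)O[C:7]1=[CH:6][C@@H:2](C)[N:8]=[N:1][CH2:4]1`

Question: how high is the barrier of the step below, and how far does that number differ between three levels of theory?

The six-membered ring of the reactant holds two neighbouring nitrogens, N1 and N8, joined by a double bond. N8 is bonded to C2, which carries a methyl group and one hydrogen. N1 is bonded to C4, a methylene carbon. C4 is bonded to C7, which carries the oxygen of the acetate ester group and has its double bond to C6, and C6 closes the ring at C2.

The step is drawn as `CC(=O)O[C:7]1=[CH:6][C@@H:2](C)[N:8]=[N:1][CH2:4]1>>CC(=O)O[C:7](/[CH:6]=[CH:2]\C)=[CH2:4].[N:8]#[N:1]`.

The step drawn here, read from left to right, is a retro-Diels-Alder loss of dinitrogen from a 3,6-dihydropyridazine to a diene.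

C2-N8 breaks and C4-N1 breaks. C2-C6 rises to a double bond, C7-C4 rises to a double bond, C6-C7 drops to a single bond, and N1-N8 ends as the triple bond of dinitrogen.

The saddle point and the minima on both sides were optimised at B3LYP-D3(BJ)/def2-SVP, and each other level is a single point on those geometries. How high is the barrier at the geometry's own level? What do the other two levels give? What separates each of them from the geometry's own level?

For the energies, barriers are counted from the reactant at its lowest located minimum; unless something else is named they are given in electronic energy, in the gas phase, at B3LYP-D3(BJ)/def2-SVP. At the geometry's own level, the calculation arrives at a barrier of 13.4 kcal/mol in electronic energy above the reactant at its lowest located minimum at B3LYP-D3(BJ)/def2-SVP in the gas phase. Taking the dispersion term away leaves a barrier of 13.9 kcal/mol in electronic energy above the reactant at its lowest located minimum at B3LYP/def2-SVP//B3LYP-D3(BJ)/def2-SVP in the gas phase. Changing the basis set brings a barrier of 11.6 kcal/mol in electronic energy above the reactant at its lowest located minimum at B3LYP-D3(BJ)/def2-TZVP//B3LYP-D3(BJ)/def2-SVP in the gas phase.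

Now the energy of the whole step, from the ring to the open-chain diene and dinitrogen. The geometry's own level has a reaction energy of -29.8 kcal/mol in electronic energy between the separate, relaxed molecules of the two sides at B3LYP-D3(BJ)/def2-SVP in the gas phase. Next stands a reaction energy of -33.7 kcal/mol in electronic energy between the separate, relaxed molecules of the two sides at B3LYP/def2-SVP//B3LYP-D3(BJ)/def2-SVP in the gas phase. The third level has a reaction energy of -34.4 kcal/mol in electronic energy between the separate, relaxed molecules of the two sides at B3LYP-D3(BJ)/def2-TZVP//B3LYP-D3(BJ)/def2-SVP in the gas phase.

What remains is the size of each shift in the barrier, taken in the same order. At B3LYP-D3(BJ)/def2-SVP, in electronic energy, the D3(BJ) dispersion term moves the barrier, counted from the reactant at its lowest located minimum, by 0.4 kcal/mol, which counts as about the same. For the change of basis set, going from B3LYP-D3(BJ)/def2-SVP to B3LYP-D3(BJ)/def2-TZVP//B3LYP-D3(BJ)/def2-SVP, in electronic energy in the gas phase, lowers the barrier, counted from the reactant at its lowest located minimum, by 1.8 kcal/mol.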